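Look with me at what sits on or next to the reacting atoms in this reaction: `COc1cccc([C:2](=[O:3])[CH:8]=[C:10]=[O:6])c1.[CH:1]#[CH:9]>>COc1cccc(-[c:2]2[o:3][cH:1][cH:9][c:10](=[O:6])[cH:8]2)c1`. The step drawn here, read from left to right, is a [4+2] cycloaddition of an alpha-oxoketene with an alkyne to a 4H-pyran-4-one.

Start with the larger partner, `COc1cccc([C:2](=[O:3])[CH:8]=[C:10]=[O:6])c1`. What do you find at O3? It is the oxygen of a ketone carbonyl, and its carbon, C2, bears an aryl ring with a methoxy group in the meta position. Next to C2 you find C8, a carbon with one hydrogen, and C8 is the end of the ketene unit whose central carbon is C10. The ketone and the ketene thus share C8 as a link, with the carbonyl carbon C2 on one side and the ketene centre C10 on the other.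

And the other partner? `[CH:1]#[CH:9]` is acetylene: C1 and C9 each carry one hydrogen and no substituent.

Which bonds are new on the product side? You can read off two: O3-C1 forms, and C10-C9 forms. The product, `COc1cccc(-c2cc(=O)cco2)c1`, is one molecule with a new six-membered ring, and one atom of that ring is an oxygen.

What is gone? As drawn, no bond breaks; the older bonds change their order instead. O3-C2 drops to a single bond, C8-C10 drops to a single bond, C2-C8 rises to a double bond, and C1-C9 drops to a double bond. O3 is now the ring oxygen, and C10 is now a ring ketone carbon.

The class is one in which two molecules become one; everything here is at B3LYP-D3(BJ)/def2-SVP in the gas phase, the geometries and harmonic frequencies too; a reaction energy here is the product side's energy less the reactant side's, taken between the separate, relaxed molecules of the two sides. The electronic reaction energy of this step, -63.9 kcal/mol, becomes -57.7 kcal/mol with zero-point energy: the correction amounts to +6.2 kcal/mol. Every vibration keeps some energy even at absolute zero, its zero-point energy; two molecules end as one, so free motion has turned into further vibrations, and the product side holds more zero-point energy. Class aside, over 22,029 computed steps in which two molecules become one, none larger than 28 non-hydrogen atoms, the middle one of the corrections is +4.5 kcal/mol; four in five stay between +3.4 kcal/mol and +5.6 kcal/mol; a step of an unknown class can go by this: add 4.5 kcal/mol to its electronic reaction energy, give or take 1.1 kcal/mol. That count is mostly of cycloadditions, though, and a whole class of any kind can lie outside its margin. Narrowed to this class (277 counted steps) the median correction is +5.6 kcal/mol and four in five fall between +5.1 kcal/mol and +6.2 kcal/mol; the step told here stands at the upper end of that range. For a further step of the class: add 5.6 kcal/mol to its electronic reaction energy to obtain the one with zero-point energy; margin 0.6 kcal/mol, as far as that range reaches from the median; it is the correction's spread that the margin measures: how accurate the reaction energy is at this level is another matter. Worked on this step, the rule by the count of molecules gives -59.4 kcal/mol; computed: -57.7 kcal/mol; 1.7 kcal/mol apart, outside the count's margin of 1.1 kcal/mol. With the class known, -63.9 kcal/mol plus 5.6 kcal/mol comes to -58.3 kcal/mol, which leaves 0.6 kcal/mol to the computed -57.7 kcal/mol, inside the class's margin of 0.6 kcal/mol; here the class's rule comes nearer. This step's electronic reaction energy is better taken from ωB97M-V/def2-TZVP, which on the same geometries gives -56.5 kcal/mol.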